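Question: for the step `C[C:2](/[CH:1]=[CH:8]/c1ccc(Cl)cc1)=[N+:7]=[N-:9]>>C[C:2]1=[CH:1][C@H:8](c2ccc(Cl)cc2)[N:9]=[N:7]1`, which bonds change, where does the transition state lie, and how high is the barrier?

Answer: the bond to make is C8-N9, and the drawing shows no bond that breaks outright. C8-C1 and C2-N7, double in the reactant, drop to single bonds, and C1-C2, single in the reactant, rises to a double bond. N7-N9 is drawn double on both sides, with formal charges on N7 and N9 in the reactant and none in the product. The diazo group stands on C2, with N7 bonded to C2 and N9 at the end of the chain. C2 also carries the methyl group, C1 carries a hydrogen, and C8 carries a hydrogen and the chlorophenyl ring. The product is drawn with a five-membered ring. Read around that ring, the atoms are C2, C1, C8, N9 and N7.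

As drawn, from left to right, this step is a 1,5-electrocyclisation of a vinyldiazo compound to a 3H-pyrazole.

The open questions concern the geometry of the crossing point, the bonds around the ring there, and the energy of the climb. How close have C8 and N9 come at the transition state? The optimised structure has C8-N9 measuring 2.27 Å at the transition state, and the optimised product has C8-N9 measuring 1.49 Å at the product end of the path.

By bond order is meant the Wiberg bond order in the IAO basis, by charge the IAO charge, at B3LYP-D3(BJ)/def2-SVP. How far has the new bond come? C8-N9 stands at 34% of its change in bond order at the transition state. What do the carbon atoms of the chain show at that point? The calculation has C8-N9 with a bond order of 0.38, C8-C1 with a bond order of 1.34 and C1-C2 with a bond order of 1.48. The diazo unit has N7-N9 with a bond order of 2.13.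

Where does this place the crossing point between reactant and product? The transition state is early, and along the path the bonds change in one stage.

Do the two atoms that meet take up charge on the way there? For the terminal nitrogen, the calculation pairs a charge of -0.12 e on N9 at the reactant end of the path with a charge of -0.10 e on N9 at the transition state. For the carbon that bears the chlorophenyl ring, it pairs a charge of -0.17 e on C8 at the reactant end of the path with a charge of -0.18 e on C8 at the transition state.

How high is the climb, and where does the step end? What follows is enthalpy at ωB97M-V/def2-TZVP on geometries from B3LYP-D3(BJ)/def2-SVP in the gas phase, with each barrier counted from the minimum at the reactant end of the path, wherever nothing else is named. The climb comes out as a 20.8 kcal/mol barrier above the minimum at the reactant end of the path, in enthalpy at ωB97M-V/def2-TZVP//B3LYP-D3(BJ)/def2-SVP in the gas phase. The step ends with a reaction energy that comes to -12.9 kcal/mol between the minima at the two ends of the path, in enthalpy at ωB97M-V/def2-TZVP//B3LYP-D3(BJ)/def2-SVP in the gas phase.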